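In `COC[N:4]=[N+:5]=[N-:2].C[C:7]#[C:1]c1ccoc1>>COC[n:4]1[n:5][n:2][c:1](-c2ccoc2)[c:7]1C`, N4 of the azide carries a methoxymethyl group, C7 of the alkyne carries a methyl group, and C1 carries a furan ring. N2 is the terminal nitrogen of the azide and N5 its central one. In the same step, N4-C7 forms and N2-C1 forms. The methoxymethyl and methyl groups therefore stand on neighbouring atoms of the new ring. The product `COCn1nnc(-c2ccoc2)c1C` holds a five-membered ring of three nitrogens and two carbons.

As drawn, from left to right, this step is a 1,3-dipolar cycloaddition of an azide to an alkyne.

The forecaster judged the azide to be close to a plain alkyl azide. It reasoned that the alkyne was an unactivated disubstituted partner. The forecaster reasoned that the frontier-orbital gap was large in both directions. A sluggish pair and a barrier above those of terminal or electron-poor alkynes would follow from this. The forecaster argued that a new triazole ring and two new sigma bonds would make the step strongly exothermic. Loss of the conjugation between alkyne and furan should temper that release slightly.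

For everything that follows, unless something else is named, an energy here is an electronic energy at ωB97M-V/def2-TZVP on geometries from B3LYP-D3(BJ)/def2-SVP in the gas phase and a barrier is counted from the separated molecules. The calculation arrives at a barrier of 20.3 kcal/mol at ωB97M-V/def2-TZVP//B3LYP-D3(BJ)/def2-SVP in the gas phase, in electronic energy, above the separated molecules. Turning to the height of this saddle point, the blind forecast of 27.0 kcal/mol for the barrier in electronic energy above the separated molecules at ωB97M-V/def2-TZVP//B3LYP-D3(BJ)/def2-SVP in the gas phase lies 6.7 kcal/mol over the calculated value.

A second starting point is the complex that the two partners form. Here the climb comes out as a barrier of 26.0 kcal/mol at ωB97M-V/def2-TZVP//B3LYP-D3(BJ)/def2-SVP in the gas phase, in electronic energy, above the complex of the two partners. The distance between the two zeros can also be stated for the method that optimised the geometries. Counted from the complex of the two partners the barrier in electronic energy at B3LYP-D3(BJ)/def2-SVP in the gas phase is 8.1 kcal/mol higher than counted from the separated molecules. The depth of the complex is no sharp number here: in a double-zeta basis close partners borrow each other's basis functions, and that lowers both the complex and the transition state by a few kcal/mol against the separated molecules.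

The next question is what other methods make of the same geometries. Side by side, the barrier in electronic energy above the separated molecules in the gas phase, always with the saddle point and the minima on both sides as optimised at B3LYP-D3(BJ)/def2-SVP, comes to 14.6 kcal/mol at B3LYP-D3(BJ)/def2-SVP, 20.0 kcal/mol at M06-2X/6-311+G(d,p), 20.1 kcal/mol at ωB97X-D/6-311+G(d,p), 18.6 kcal/mol at ωB97X-D/def2-SVP and 20.3 kcal/mol at ωB97M-V/def2-TZVP. Each shift can be stated on its own. Set against B3LYP-D3(BJ)/def2-SVP, ωB97X-D/def2-SVP//B3LYP-D3(BJ)/def2-SVP raises the barrier, counted from the separated molecules, by 4.0 kcal/mol; both barriers are in electronic energy in the gas phase. In the same comparison, set against B3LYP-D3(BJ)/def2-SVP, M06-2X/6-311+G(d,p)//B3LYP-D3(BJ)/def2-SVP raises the barrier, counted from the separated molecules, by 5.4 kcal/mol; both barriers are in electronic energy in the gas phase. Likewise, set against B3LYP-D3(BJ)/def2-SVP, ωB97X-D/6-311+G(d,p)//B3LYP-D3(BJ)/def2-SVP raises the barrier, counted from the separated molecules, by 5.5 kcal/mol; both barriers are in electronic energy in the gas phase.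

In the first solvent, the barrier, counted from the separated molecules, rises by 1.1 kcal/mol on the way from the gas phase into a conductor-like polarizable continuum model of toluene, at B3LYP-D3(BJ)/def2-SVP, in electronic energy. With its second model, the barrier, counted from the separated molecules, moves by 0.4 kcal/mol on the way from the gas phase into the SMD (solvation model based on density) continuum model of toluene, at B3LYP-D3(BJ)/def2-SVP, in electronic energy: the two values count as about the same. In the other solvent, the barrier, counted from the separated molecules, rises by 1.7 kcal/mol on the way from the gas phase into a conductor-like polarizable continuum model of acetonitrile, at B3LYP-D3(BJ)/def2-SVP, in electronic energy. With its second model, the barrier, counted from the separated molecules, moves by 1.0 kcal/mol on the way from the gas phase into the SMD (solvation model based on density) continuum model of acetonitrile, at B3LYP-D3(BJ)/def2-SVP, in electronic energy: the two values count as about the same.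

What remains is where the step leads. The step has a -65.1 kcal/mol reaction energy at ωB97M-V/def2-TZVP//B3LYP-D3(BJ)/def2-SVP in the gas phase, in electronic energy, between the minima at the two ends of the path. The path shows a -61.9 kcal/mol reaction energy at B3LYP-D3(BJ)/def2-SVP in the gas phase, in electronic energy, between the minima at the two ends of the path. The calculation also yields a -74.0 kcal/mol reaction energy at ωB97M-V/def2-TZVP//B3LYP-D3(BJ)/def2-SVP in the gas phase, in electronic energy, between the separate, relaxed molecules of the two sides. The blind forecast of -52.0 kcal/mol for the reaction energy in electronic energy between the separate, relaxed molecules of the two sides at ωB97M-V/def2-TZVP//B3LYP-D3(BJ)/def2-SVP in the gas phase lies 22.0 kcal/mol over the calculated value.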